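Let us write the step on the board, `CCC(=O)C[N:8](C)C.C[CH2:2][Br:6]>>CCC(=O)C[N+:8](C)(C)[CH2:2]C.[Br-:6]`: N8-C2 forms, and C2-Br6 breaks.

As drawn, from left to right, this step is a Menshutkin reaction (an amine with an alkyl halide).

Look at the two sides. On the left, N8 carries two methyl groups and a methylene group joined to the ketone carbonyl, and it has no formal charge. On the right, N8 bears four carbon substituents and a formal positive charge, and the bromine stands alone as bromide with a formal negative charge. Two neutral molecules become a cation and an anion.

Between those two ends lies the saddle point, and we want to say how high it is. At the board, that question splits at once. From what do we count? With which method do we evaluate the energy of fixed structures? Does "the barrier" name one number or several?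

Let us fix a convention before we write any energy: the level is ωB97M-V/def2-TZVP//B3LYP-D3(BJ)/ma-def2-SVP (with p functions on hydrogen) in a conductor-like polarizable continuum model of acetonitrile and the energies are given in electronic energy, unless something else is named; a barrier is counted from the separated molecules; the geometries were optimised in that medium too. The calculation gives the step a barrier in electronic energy above the separated molecules at ωB97M-V/def2-TZVP//B3LYP-D3(BJ)/ma-def2-SVP (with p functions on hydrogen) in a conductor-like polarizable continuum model of acetonitrile that comes to 14.6 kcal/mol.

Now the starting point. The two molecules can also meet in a complex, and that complex is a zero of its own. Counted from there, the step has a barrier in electronic energy above the complex of the two partners at ωB97M-V/def2-TZVP//B3LYP-D3(BJ)/ma-def2-SVP (with p functions on hydrogen) in a conductor-like polarizable continuum model of acetonitrile that comes to 14.3 kcal/mol.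

How far apart do the two zeros lie at the level of the geometries? The barrier in electronic energy at B3LYP-D3(BJ)/ma-def2-SVP (with p functions on hydrogen) in a conductor-like polarizable continuum model of acetonitrile counted from the complex of the two partners and that counted from the separated molecules lie 1.0 kcal/mol apart, which counts as about the same. One caution: in a basis of this size each partner borrows the other's basis functions once the two are close, which lowers the complex and the transition state by a few kcal/mol against the separated molecules (basis-set superposition).

Next we leave the structures alone and ask what happens when only the method that evaluates the energy changes. Keeping the structures of the saddle point and of the minima on both sides as B3LYP-D3(BJ)/ma-def2-SVP (with p functions on hydrogen) gave them, the barrier in electronic energy above the separated molecules in a conductor-like polarizable continuum model of acetonitrile is 8.4 kcal/mol at B3LYP-D3(BJ)/ma-def2-SVP (with p functions on hydrogen), 14.4 kcal/mol at M06-2X/def2-TZVP, 14.5 kcal/mol at ωB97X-D/def2-TZVP and 14.6 kcal/mol at ωB97M-V/def2-TZVP.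

Where does the step lead? We take the two minima at the ends of the path.

The step has a reaction energy of -26.1 kcal/mol in electronic energy between the minima at the two ends of the path at ωB97M-V/def2-TZVP//B3LYP-D3(BJ)/ma-def2-SVP (with p functions on hydrogen) in a conductor-like polarizable continuum model of acetonitrile. The path has a reaction energy of -26.8 kcal/mol in electronic energy between the minima at the two ends of the path at B3LYP-D3(BJ)/ma-def2-SVP (with p functions on hydrogen) in a conductor-like polarizable continuum model of acetonitrile.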